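`CC(=O)/[CH:9]=[N+:8](/C)[CH2-:2].COC(=O)[CH:7]=[CH2:6]`

Let us start with what you can read off the drawing. What sits on the reacting atoms of the left-hand molecule? C9 carries an acetyl group and a hydrogen, and it is double-bonded to N8. N8 bears a formal positive charge and a methyl group, and it is also joined to C2, a methylene end with a formal negative charge. The charges therefore sit on the middle atom and on one end of the chain C9, N8, C2. And the right-hand molecule? C7 carries a methoxycarbonyl group and a hydrogen, and it is double-bonded to C6, a methylene end. Here is the reaction as drawn: `CC(=O)/[CH:9]=[N+:8](/C)[CH2-:2].COC(=O)[CH:7]=[CH2:6]>>COC(=O)[C@H:7]1[CH2:2][N:8](C)[C@H:9](C(C)=O)[CH2:6]1`.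

The step drawn here, read from left to right, is a 1,3-dipolar cycloaddition of an azomethine ylide to an alkene.

Which bonds must form? There are two. C9-C6 joins the carbon with the acetyl group to the methylene end of the right-hand molecule, and C2-C7 joins the methylene end of the left-hand molecule to the carbon with the methoxycarbonyl group. C6-C7 drops to a single bond, and so does C9-N8. Now look at the product as drawn, `COC(=O)[C@@H:7]1[CH2:6][C@@H:9](C(C)=O)[N:8](C)[CH2:2]1`. You see a five-membered ring with one nitrogen in it, and that nitrogen keeps its methyl group. Walk around the ring and you meet C7, C2, N8, C9 and C6 in turn. As drawn, N8 and C2 carry no formal charge in the product.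

That is as far as the drawing takes you, so let us follow the path. The setting, unless another is named: electronic energy, B3LYP-D3(BJ)/def2-SVP, the gas phase, with a barrier measured from the complex of the two partners. The bond orders are of Wiberg's kind, in the IAO basis.

Keep your eye on the atom pairs C9 and C6, and C2 and C7. 24% into the stretch of the path in which the bonds change, the electronic energy at B3LYP-D3(BJ)/def2-SVP in the gas phase stands at 3.3 kcal/mol above the complex of the two partners; C9-C6 is 2.42 Å long (bond order 0.22), C2-C7 is 2.55 Å long (0.15).

Where does the transition state lie? The transition state comes at 38% of the stretch of the path in which the bonds change. How high is the climb to it? The calculation gives a barrier that comes to 4.3 kcal/mol in electronic energy above the complex of the two partners at B3LYP-D3(BJ)/def2-SVP in the gas phase. Beside it stands a barrier that comes to 5.4 kcal/mol in electronic energy above the complex of the two partners at ωB97M-V/def2-TZVP//B3LYP-D3(BJ)/def2-SVP in the gas phase. How far have the two forming bonds come at that point? At the transition state the two forming bonds stand, on average, at 29% of their change in bond order; under 40% counts as early and over 60% as late, so it is early; the per cent of the stretch measures something else, the place on the way. Along the path the bonds change in one stage. The computed transition state is endo, with the methoxycarbonyl group as the reference group.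

Now take C9-C6 and C2-C7 once again. 100% into the stretch of the path in which the bonds change, the electronic energy at B3LYP-D3(BJ)/def2-SVP in the gas phase stands at 29.5 kcal/mol below the complex of the two partners; C9-C6 is 1.61 Å long (bond order 0.92), C2-C7 is 1.68 Å long (0.88). The path goes on beyond the point at 100% of that stretch: the energy there is still 5.8 kcal/mol above the minimum at the product end of the path. In the calculation, the step has a reaction energy of -35.3 kcal/mol in electronic energy between the minima at the two ends of the path at B3LYP-D3(BJ)/def2-SVP in the gas phase. For steps of this kind the more reliable ωB97M-V/def2-TZVP puts the reaction energy about 9 kcal/mol lower than B3LYP-D3(BJ)/def2-SVP does, which would make it about -44 kcal/mol for this step.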